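How far along its path does the saddle point of the step `C[N-:6][N+:4]#[C:7]C(F)(F)F.C1CC1[CH:5]=[CH2:3]>>C[N:6]1[N:4]=[C:7](C(F)(F)F)[C@@H:5](C2CC2)[CH2:3]1` lie, and where does that stand among the steps of its class?

At the saddle point the bonds change in a ring of five reacting atoms: N6, N4, C7, C5 and C3. Three of these atoms belong to the nitrile imine `C[N-][N+]#CC(F)(F)F`, and two belong to the alkene `C=CC1CC1`. The product is `CN1C[C@H](C2CC2)C(C(F)(F)F)=N1`. As drawn, from left to right, this step is a 1,3-dipolar cycloaddition of a nitrile imine to an alkene.

In the nitrile imine the three reacting atoms form a chain, with N4 in the middle. N6 carries a methyl group and the formal negative charge. N4 carries the formal positive charge and bears no group of its own. C7 is joined to N4 by a triple bond and carries a trifluoromethyl group, whose carbon holds three fluorine atoms. In the alkene, C5 and C3 share the double bond. C5 carries one hydrogen and a cyclopropyl group, and C3 is the methylene end with two hydrogens.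

Two bonds form between the partners. C7-C5 forms, and it joins the carbon bearing the trifluoromethyl group to the carbon bearing the cyclopropyl group. N6-C3 forms, and it joins the methylated nitrogen to the methylene end. C7-N4 drops to a double bond. C5-C3 drops to a single bond. N6-N4 stands as a single bond in both drawn structures. Every pair of atoms bonded in the reactants stays bonded in the product, so no bond breaks as drawn.

The drawn product carries no formal charges. Its methyl group remains on N6, its trifluoromethyl group remains on C7, and its cyclopropyl group remains on C5. The three-membered ring of the cyclopropyl group is drawn intact on both sides of the arrow. C5 is a stereocentre in the product as drawn, with C7, C3, the cyclopropyl group and one hydrogen as its four neighbours.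

A bond's progress is the share made of its change in Wiberg bond order from end to end of the path; the energies, electronic, in the gas phase, at B3LYP-D3(BJ)/def2-SVP, count from the complex of the two partners. This step's barrier is 9.8 kcal/mol and its reaction energy -63.1 kcal/mol. At the saddle point C7-C5 measures 2.34 Å (bond order 0.24) and N6-C3 measures 2.44 Å (bond order 0.21). At the saddle point the two forming bonds have come 23% of their way on the mean; its class, 273 steps computed alike, has a median of 23%, with eight of ten from 19% to 26%: this step lies inside that span. Cut in two at their median reaction energy, -56.0 kcal/mol, these steps part so: the more downhill half has its saddle points at a median of 22%, the other half at 25%: in this class the bonds have come less far at the saddle points of the more downhill steps; this step is of the more downhill half. Its class beside two others computed alike, in the order of their median reaction energies; each gives that median and the median of how far the bonds have come at the saddle points: this step's class, 273 steps: -56.0 kcal/mol, 23%; a [2+2] cycloaddition of a ketene with a carbonyl compound to a beta-lactone, 342 steps: -30.7 kcal/mol, 34%; a retro-hetero-Diels-Alder loss of carbon dioxide from a 3,6-dihydro-2-pyranone to a diene, 409 steps: -0.4 kcal/mol, 53%. On a next step of this step's class allow for 4 points to either side of the class's median: eight of ten or more of its steps lie within that; less far the more downhill that next step is.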